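Two bonds have to be made in `c1ccc([N-:9][N+:5]#[CH:6])cc1.C[C:3]#[C:8]Br>>C[c:3]1[n:9](-c2ccccc2)[n:5][cH:6][c:8]1Br`, C6-C8 and N9-C3, and every connection already drawn stays in place. The step drawn here, read from left to right, is a 1,3-dipolar cycloaddition of a nitrile imine to an alkyne.

What do the structures fix before any energy comes in? N9 carries the phenyl ring and the negative formal charge, N5 carries the positive one, and C6 carries its hydrogen. On the other partner, C3 bears the methyl group and C8 the bromine. The drawing therefore joins the hydrogen-bearing carbon to the bromine-bearing carbon, and the phenyl-bearing nitrogen to the methyl-bearing carbon, and the product has a ring of five atoms. Which bonds have to break? None outright: N5-N9, C6-N5 and C8-C3 are all ring bonds of the product.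

A sceptic next asks where any number comes from. The saddle point, where the reacting atoms form a ring of five atoms, and the minima on both sides were optimised at B3LYP-D3(BJ)/def2-SVP; every other level here is a single point on those geometries. How high is the saddle point, how much energy does the whole step release, and how far does each answer depend on the level? The setting, unless another is named: electronic energy, B3LYP-D3(BJ)/def2-SVP, the gas phase, with a barrier measured from the separated molecules. The saddle point stands at a barrier of 5.7 kcal/mol above the separated molecules, in electronic energy at B3LYP-D3(BJ)/def2-SVP in the gas phase. For the whole step, the calculation gives a reaction energy of -109.6 kcal/mol between the separate, relaxed molecules of the two sides, in electronic energy at B3LYP-D3(BJ)/def2-SVP in the gas phase.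

Does the barrier depend on the level chosen? Start with the two levels that share the basis set of the geometry's level. The first of them has a barrier of 5.8 kcal/mol above the separated molecules, in electronic energy at PBE0-D3(BJ)/def2-SVP//B3LYP-D3(BJ)/def2-SVP in the gas phase. Its value for the whole step is a reaction energy of -119.7 kcal/mol between the separate, relaxed molecules of the two sides, in electronic energy at PBE0-D3(BJ)/def2-SVP//B3LYP-D3(BJ)/def2-SVP in the gas phase. From B3LYP-D3(BJ)/def2-SVP to PBE0-D3(BJ)/def2-SVP//B3LYP-D3(BJ)/def2-SVP the barrier, counted from the separated molecules, moves by 0.1 kcal/mol: the two values count as about the same; both barriers are in electronic energy in the gas phase.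

What does the second one say? Here the saddle point stands at a barrier of 8.9 kcal/mol above the separated molecules, in electronic energy at ωB97X-D/def2-SVP//B3LYP-D3(BJ)/def2-SVP in the gas phase. The whole step comes out as a reaction energy of -118.3 kcal/mol between the separate, relaxed molecules of the two sides, in electronic energy at ωB97X-D/def2-SVP//B3LYP-D3(BJ)/def2-SVP in the gas phase. From B3LYP-D3(BJ)/def2-SVP to ωB97X-D/def2-SVP//B3LYP-D3(BJ)/def2-SVP the barrier, counted from the separated molecules, rises by 3.2 kcal/mol; both barriers are in electronic energy in the gas phase.

One level remains, and its basis set is a different one. The calculation there arrives at a barrier of 7.2 kcal/mol above the separated molecules, in electronic energy at M06-2X/6-31G(d)//B3LYP-D3(BJ)/def2-SVP in the gas phase. For the whole step it has a reaction energy of -116.8 kcal/mol between the separate, relaxed molecules of the two sides, in electronic energy at M06-2X/6-31G(d)//B3LYP-D3(BJ)/def2-SVP in the gas phase. From B3LYP-D3(BJ)/def2-SVP to M06-2X/6-31G(d)//B3LYP-D3(BJ)/def2-SVP the barrier, counted from the separated molecules, rises by 1.5 kcal/mol; both barriers are in electronic energy in the gas phase. Outside that comparison, ωB97M-V/def2-TZVP, which benchmarks usually find more accurate, gives this step a reaction energy of -113.1 kcal/mol on the same geometries.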